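`FC(F)(F)c1ccc([N:7]=[N+:6]=[N-:2])cc1.C=CC[CH:3]=[CH2:8]>>C=CC[C@H:3]1[N:2]=[N:6][N:7](c2ccc(C(F)(F)F)cc2)[CH2:8]1`

`FC(F)(F)c1ccc([N:7]=[N+:6]=[N-:2])cc1.C[Se][CH:3]=[CH2:8]>>C[Se][C@H:3]1[N:2]=[N:6][N:7](c2ccc(C(F)(F)F)cc2)[CH2:8]1`

The two reactions shown share their class: either one, taken from left to right as drawn, is a 1,3-dipolar cycloaddition of an azide to an alkene.

The allyl member and the methylseleno member have the same azide on the left-hand side: a benzene ring with a trifluoromethyl group at the position opposite N7, and the nitrogen chain N7, N6, N2 attached to that ring through N7. N6 carries a formal positive charge and N2 a formal negative charge. Beside the azide stands, in each member, an alkene in which the terminal methylene carbon C8 is double-bonded to C3, and C3 holds one hydrogen and the varied group. The right-hand side of each member is one molecule with a ring of five atoms: C3, N2, N6, N7 and C8. Two bonds are new there: N7-C8 forms, and N2-C3 forms. N7-N6 drops to a single bond, C8-C3 drops to a single bond, and the formal charges are gone. The one group that is changed is the group on C3. In the allyl member it is a three-carbon chain, bound to C3 through its methylene carbon and ending in a carbon-carbon double bond of its own. In the methylseleno member it is a selenium atom bound to C3 and to a methyl group. On the left-hand side this group sits directly on the alkene carbon C3, an atom whose bonds change; on the right-hand side it sits on the same atom, now a ring carbon bonded to N2 and C8.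

A reaction energy is, for both members, the difference between the separate, relaxed molecules of the two sides, left-hand side subtracted from right-hand side; reactants and products keep the structures optimised at B3LYP-D3(BJ)/def2-SVP, where their harmonic frequencies are computed as well; lower means more negative or less positive, and a lower member is named only where the two differ by more than 1.0 kcal/mol; the four reaction energies are computed at B3LYP-D3(BJ)/def2-SVP for the gas phase; in the zero-point-corrected energy each molecule's electronic energy is raised by the zero-point energy of its harmonic vibrations. The reaction energies in electronic energy are -32.0 kcal/mol (the allyl member) and -28.3 kcal/mol (the methylseleno member): the allyl member is lower in reaction energy by 3.7 kcal/mol. Taken in the zero-point-corrected energy, the reaction energy is -27.6 kcal/mol in the allyl member's case and -24.3 kcal/mol in the methylseleno member's, so that the allyl member lies 3.3 kcal/mol lower. Run the methylseleno member's reaction forwards and the allyl member's backwards, on paper: the energy of that exchange is the methylseleno member's reaction energy less the allyl member's. As the kind of energy changes, the allyl member's reaction energy shifts by +4.4 kcal/mol, the methylseleno member's by +4.0 kcal/mol; that takes the difference from +3.7 kcal/mol to +3.3 kcal/mol: a change of 0.4 kcal/mol. The count for this class covers 490 pairs built from 505 reactions: the median shift of a reaction energy is 4.1 kcal/mol in size, the median change of a difference 0.2 kcal/mol; eight in ten differences change by 0.4 kcal/mol or less; for the 350 pairs that can be ranked in electronic energy, the ranking in the zero-point-corrected energy is the same in 336, reversed in none and too close to call in 14; that count includes this pair. In the case of one more pair from this class, take the difference in the zero-point-corrected energy to be its value in electronic energy: within 0.4 kcal/mol of that value eight times out of ten; in 336 of the 350 ranked pairs the lower member stays the same; for a single reaction energy the median shift is 4.1 kcal/mol, two times the difference's 0.2 kcal/mol or more; whether the harmonic treatment is right in itself, these counts do not say. The rule, applied to this pair, misses by 0.4 kcal/mol, within the 0.4 kcal/mol allowed; and the allyl member keeps the lower reaction energy from electronic energy to the zero-point-corrected energy.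

How often such an estimate holds was counted on some computed cases of the class; for further cases it may hold less often.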